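Look at the reaction as drawn: `C(/CCc1c(C)c(C=O)c(O)c(O)c1C)(C)=C\Cc1[c:2]c(OC[CH:6]=[CH2:4])ccc1O>>c1(c(c(c(O)c(O)c1C=O)C)CC/C(=C/Cc1c(O)ccc2[c:2]1[C@H:6]([CH2:4])CO2)C)C`. C2 carries the radical and sits in the ring with no substituent of its own. One ring neighbour of C2 bears the allyloxy oxygen, and the other bears the side chain with its own alkene. Follow the oxygen outward and you meet a methylene, then C6, which carries one hydrogen and is double-bonded to the terminal C4. Does the alkene in the side chain take part? As drawn, it does not: it is the same on both sides.

Which bonds have to change? C6-C2 forms, and C4-C6 falls to a single bond. In the product, C4 carries the radical. What happens here is an attack of an aryl radical on an allyl group that closes a five-membered ring.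

Now you can ask the geometric question. How long are C6-C2 and C4-C6 in the transition structure? The calculation shows a C6-C2 length of 2.36 Å in the transition structure and C4-C6 at 1.34 Å at the saddle point. Set beside these C4-C6 at 1.33 Å at the reactant end of the path and C4-C6 at 1.48 Å at the product end. The closed ring then has a C6-C2 distance of 1.52 Å in the path's last minimum.

What about the energies? For these, the scale is gas-phase free energy (298 K, 1 atm, low modes after Grimme), from the path's first minimum. A neural network potential named OrbMol v2 provided structures and energies. How high is the climb? For this closure you get a barrier that comes to 1.6 kcal/mol. And how do the two sides of the step compare? The closure comes with a -35.1 kcal/mol reaction energy between the two end minima. The path started from one initial conformer. The potential imitates ωB97M-V with def2-TZVPD.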